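`[Au+:5]<-1(<-[C:4](#[C:1]1C)c1c([NH2:3])nc(=O)n([C@H]2[C@@H](COC2)O)c1)<-[C:2]1N(C=CN1c1c(C(C)C)cccc1C(C)C)c1c(C(C)C)cccc1C(C)C`

Both sides of this step keep the link Au5-C2, the pyrimidinone ring, the five-membered oxygen ring with its hydroxyl group and the methyl group on C1, and from there I can answer your question of what this ring-forming step costs. It runs from the side-on gold alkyne complex to the vinyl gold product: `[Au+:5]<-1(<-[C:4](#[C:1]1C)c1c([NH2:3])nc(=O)n([C@H]2[C@@H](COC2)O)c1)<-[C:2]1N(C=CN1c1c(C(C)C)cccc1C(C)C)c1c(C(C)C)cccc1C(C)C>>[Au:5]([C:4]1=[C:1](C)[NH2+:3]c2c1cn([C@H]1[C@@H](COC1)O)c(=O)n2)<-[C:2]1N(C=CN1c1c(C(C)C)cccc1C(C)C)c1c(C(C)C)cccc1C(C)C`. At the start Au5 bears a bis(diisopropylphenyl) imidazolylidene carbene. Au5 also holds the alkyne C1-C4 side-on, with the pyrimidinone ring on C4 and the amino nitrogen N3 on the neighbouring ring carbon. What happens here is the closure of a five-membered ring by a neighbouring heteroatom on a gold-bound alkyne. In the drawing C1-N3 forms, and Au5-C1 breaks. The source of energies and geometries is OrbMol v2 (a neural network potential). The whole holds a single positive charge overall, and no counterion was included.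

The forecaster was given the structures, the type of step, the method and a remark on the start, but no number. The forecaster reasoned that the carbene stayed a spectator on Au5, making the metal less electrophilic while stabilising the vinyl gold product. To reach the saddle point, it judged, the metal had to slip from the middle of the alkyne toward C4, and that stretch of Au5-C1 made C1 electrophilic, with the methyl group helping to support positive charge there. It rated N3 a poor nucleophile, its lone pair being delocalised into the pyrimidinone ring toward the carbonyl, and it noted that the nitrogen also had to twist and pyramidalise. It saw an endo closure, in which the linear alkyne had to bend inside a tight ring while N3 reached C1 across a wide gap, and it took both factors to mean a substantial barrier. The product kept its hydrogens on N3 with no base to remove one, it reasoned, leaving an ammonium-like centre on an electron-poor ring that the new sigma bonds offset only partly, and it called the step uphill. An uphill step, it concluded, pointed to a late saddle point.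

Now for what the calculation found. OrbMol v2 approximates ωB97M-V/def2-TZVPD, and a small network taught at that level on similar steps corrected its electronic energies. The electronic energies hold no zero-point energy. Barriers are counted from the starting minimum, in gas-phase electronic energy. The answer to your question is that this step demands a climb of 26.7 kcal/mol to the saddle point. A single initial conformer underlies the barrier. The second minimum sits 8.1 kcal/mol above the first, and the calculation also gives 18.6 kcal/mol for the reverse step. For the barrier the guess came to 23.0 kcal/mol, 3.7 kcal/mol too low. On the end minus the start the forecaster named 10.0 kcal/mol, which is 1.9 kcal/mol too high.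

Turn from the energies to the atoms, starting with those that stay bonded. Au5-C2 is 2.02 Å at the outset, 2.03 Å at the top and 2.04 Å at the finish, and the angle C2-Au5-C4 is 176° at the top and 177° at the finish. Au5-C4 passes from 2.28 Å through 2.08 Å at the top to 2.04 Å. At the outset the angle Au5-C4-C1 is 72°, at the top 109°, at the finish 128°. C4-C1 is 1.27 Å at the top, against 1.23 Å at the outset and 1.34 Å at the finish. Now the atoms of the new ring. C1-N3 moves from 2.21 Å at the top to 1.52 Å at the finish. The guess of 1.90 Å for C1-N3 at the transition state turned out 0.31 Å too short. Last, the metal and C1. Au5-C1 moves from 2.23 Å at the outset to 2.77 Å at the top and to 3.06 Å at the finish. The guess for Au5-C1 at the transition state, 2.75 Å, lay 0.02 Å too short.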